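Start at the reactant end of the path, with every bond still as drawn: `N#CC[C:6]#[N+:1][S-:9].CC[C:2](C=O)=[CH2:3]>>CC[C@:2]1(C=O)[C:6](CC#N)=[N:1][S:9][CH2:3]1`.

As drawn, from left to right, this step is a 1,3-dipolar cycloaddition of a nitrile sulfide to an alkene.

Notes to self on the left side. One molecule, `N#CC[C:6]#[N+:1][S-:9]`, has a chain of three reacting atoms: S9 sits at the tip, bonded to N1, and N1 is triple-bonded to C6. The formal charges are plus on N1 and minus on S9. C6 carries one substituent, a methylene that holds a cyano group, which makes it a cyanomethyl group on C6. The other molecule, `[CH2:3]=[C:2](C=O)CC`, is the alkene, with its double bond between C2 and C3. C3 is a plain methylene end with two hydrogens. C2 is the substituted end: it bears an ethyl group and a formyl group, with the formyl carbon attached directly to C2.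

Now what has to happen. Two bonds form in this step. C6-C2 forms, joining the carbon end of the chain to the substituted alkene carbon. S9-C3 forms, joining the sulfur end to the methylene end. Nothing breaks outright. C6-N1 drops to a double bond, and C2-C3 drops to a single bond. N1 and S9 stay bonded to each other, and both formal charges are gone in the product.

The product, `CC[C@@:2]1(C=O)[CH2:3][S:9][N:1]=[C:6]1CC#N`, is a five-membered ring holding one sulfur, one nitrogen and three carbons. Walking round it: C2, C6, N1, S9, C3, and back to C2. C2 ends up with four carbon neighbours: the ethyl group, the formyl carbon, C6 and C3. It is drawn with one defined configuration. C6 keeps the cyanomethyl group and now carries the carbon-nitrogen double bond inside the ring. C3 is now a ring methylene between C2 and S9. To keep straight what stands where: the formyl and ethyl groups sit directly on C2, and the cyano group sits one methylene away from C6. All three groups come through the step with their own bonds unchanged as drawn.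

A bond's progress is the share made of its change in Wiberg bond order from end to end of the path; the energies, electronic, in the gas phase, at B3LYP-D3(BJ)/def2-SVP, count from the complex of the two partners. 8.1 kcal/mol up to the saddle point, -32.7 kcal/mol from end to end of the path. The saddle point in numbers: C6-C2 2.35 Å (bond order 0.22) and S9-C3 2.54 Å (bond order 0.36).

The 410 steps of its class, computed alike, have a median of 27% for how far the two forming bonds have come at the saddle point, and eight of ten lie between 22% and 32%; here it is 29% on the mean: this step lies inside that span. Up to a reaction energy of -33.6 kcal/mol, their median, these steps make up the more downhill half, with saddle points at a median of 26%; the other half at 29%: in this class the bonds have come less far at the saddle points of the more downhill steps; this step is of the less downhill half. Three classes computed alike, in the order of their median reaction energies, each with that median and with the median of how far the bonds have come at its saddle points: this step's own class, 410 steps: -33.6 kcal/mol, 27%; 415 steps of the kind a 1,3-dipolar cycloaddition of a nitrone to an alkene: -20.9 kcal/mol, 39%; 509 steps of the kind a Cope rearrangement: -2.0 kcal/mol, 49%. Within 5 points of the median of this step's class: there lie eight of ten or more of its steps, and so much a next step of the class has to allow for; less far the more downhill that next step is. For steps of this kind the more reliable ωB97M-V/def2-TZVP puts the reaction energy about 10 kcal/mol lower than B3LYP-D3(BJ)/def2-SVP does, which would make it about -43 kcal/mol for this step. At ωB97M-V/def2-TZVP the median reaction energy for this step's class would be about -44 kcal/mol in place of -33.6 kcal/mol.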